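I look at what sits on the reacting atoms in `CC(=O)/[CH:6]=[CH:2]/[CH:3]=[CH2:1].COCC[CH:7]=[O:4]>>COCC[C@@H:7]1[C@H:6](C(C)=O)[CH:2]=[CH:3][CH2:1][O:4]1`. C6 carries an acetyl group. C2 and C3 carry only hydrogen. C1 is a methylene end. C7 is the aldehyde carbon, and it carries a methoxyethyl chain. O4 is the aldehyde oxygen, bound only to C7.

Now I commit to the bonds. C6-C7 forms. C1-O4 forms. C2-C3 rises to a double bond. C7-O4 drops to a single bond. C6-C2 and C3-C1 each drop to a single bond. The drawn product has a ring of six atoms: O4, C1, C3, C2, C6 and C7.

The step drawn here, read from left to right, is a hetero-Diels-Alder reaction of a diene with a heterodienophile.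

The path I follow is endo, with the acetyl carbonyl s-cis to the C6-C2 double bond. How high should the climb be? The forecaster reasoned that the acetyl group would pull electron density out of the diene. It reasoned that the aldehyde carbon should be only modestly electrophilic with no acid on the oxygen. The forecaster concluded that the orbital match would be mediocre.

And how far down should the product lie? The forecaster reasoned that trading two pi bonds for two sigma bonds should pay. It thought the carbonyl pi bond would be a costly sacrifice. It expected the acetyl group to lose its conjugation with the diene. The forecaster concluded that the step would release less energy than a carbon-carbon cycloaddition.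

Now I need an energy. Energies are given in electronic energy at ωB97M-V/def2-TZVP//B3LYP-D3(BJ)/def2-SVP in the gas phase and a barrier is counted from the separated molecules, unless something else is named. The calculation gives a 26.1 kcal/mol barrier at ωB97M-V/def2-TZVP//B3LYP-D3(BJ)/def2-SVP in the gas phase, in electronic energy, above the separated molecules. The blind forecast of 30.0 kcal/mol for the barrier in electronic energy above the separated molecules at ωB97M-V/def2-TZVP//B3LYP-D3(BJ)/def2-SVP in the gas phase came out 3.9 kcal/mol too high.

Where do I count from? The two partners can also sit together in a complex. That complex is a second zero. From it I read a 26.6 kcal/mol barrier at ωB97M-V/def2-TZVP//B3LYP-D3(BJ)/def2-SVP in the gas phase, in electronic energy, above the complex of the two partners.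

I ask how far apart the two zeros lie on the level of the geometries. Counted from the complex of the two partners the barrier in electronic energy at B3LYP-D3(BJ)/def2-SVP in the gas phase is 2.0 kcal/mol higher than counted from the separated molecules. The depth of the complex is no sharp number here: in a double-zeta basis close partners borrow each other's basis functions, and that lowers both the complex and the transition state by a few kcal/mol against the separated molecules.

Now I hold the geometries still and change the level. On the geometries optimised at B3LYP-D3(BJ)/def2-SVP, the saddle point's and those of the minima on both sides, the barrier in electronic energy above the separated molecules in the gas phase comes to 21.2 kcal/mol at B3LYP-D3(BJ)/def2-SVP, 24.6 kcal/mol at B3LYP-D3(BJ)/def2-TZVP, 24.5 kcal/mol at M06-2X/6-311+G(d,p), 25.7 kcal/mol at M06-2X/def2-TZVP and 26.1 kcal/mol at ωB97M-V/def2-TZVP. I take the shifts one at a time. In electronic energy in the gas phase, the change from B3LYP-D3(BJ)/def2-SVP to B3LYP-D3(BJ)/def2-TZVP//B3LYP-D3(BJ)/def2-SVP raises the barrier, counted from the separated molecules, by 3.4 kcal/mol. Next, in electronic energy in the gas phase, the change from B3LYP-D3(BJ)/def2-SVP to M06-2X/6-311+G(d,p)//B3LYP-D3(BJ)/def2-SVP raises the barrier, counted from the separated molecules, by 3.3 kcal/mol. Then, in electronic energy in the gas phase, the change from B3LYP-D3(BJ)/def2-SVP to M06-2X/def2-TZVP//B3LYP-D3(BJ)/def2-SVP raises the barrier, counted from the separated molecules, by 4.5 kcal/mol.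

Where does the step lead? The path shows a -16.5 kcal/mol reaction energy at B3LYP-D3(BJ)/def2-SVP in the gas phase, in electronic energy, between the minima at the two ends of the path. It also shows a -20.2 kcal/mol reaction energy at ωB97M-V/def2-TZVP//B3LYP-D3(BJ)/def2-SVP in the gas phase, in electronic energy, between the minima at the two ends of the path. The two sides show a -23.5 kcal/mol reaction energy at ωB97M-V/def2-TZVP//B3LYP-D3(BJ)/def2-SVP in the gas phase, in electronic energy, between the separate, relaxed molecules of the two sides. The blind forecast of -15.0 kcal/mol for the reaction energy in electronic energy between the separate, relaxed molecules of the two sides at ωB97M-V/def2-TZVP//B3LYP-D3(BJ)/def2-SVP in the gas phase came out 8.5 kcal/mol too high.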